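`C[Si](C)(C)[C@@:4]1(C)[CH2:2][C:3](=O)[CH2:1]1`

C2-C4 and C1-C3 are the two bonds that have to break in `C[Si](C)(C)[C@@:4]1(C)[CH2:2][C:3](=O)[CH2:1]1>>C[Si](C)(C)[C:4](C)=[CH2:1].O=[C:3]=[CH2:2]`, and nothing in the drawing asks for a new bond between atoms that were apart. C2-C3 and C4-C1 stay, and each gains double-bond character. The reactant, `C[C:4]1([Si](C)(C)C)[CH2:2][C:3](=O)[CH2:1]1`, is a ketone in a four-membered ring. C3 carries the carbonyl oxygen, C4 carries a methyl group and a trimethylsilyl group, and C1 and C2 are methylene carbons. Cutting the ring across keeps C3 with C2 and C4 with C1, so two molecules come apart. The step drawn here, read from left to right, is a [2+2] cycloreversion of a cyclobutanone to a ketene and an alkene.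

A sceptic has to ask what one height for this change can mean. How high is the saddle point? Counted from where? And does the number stay put when the structures stay fixed and only the method for the energy is exchanged?

Before any height can be quoted, the terms have to be settled: what follows is electronic energy at ωB97M-V/def2-TZVP on geometries from B3LYP-D3(BJ)/def2-SVP in the gas phase wherever nothing else is named, with each barrier counted from the reactant at its lowest located minimum. On those terms the cycloreversion faces a barrier in electronic energy above the reactant at its lowest located minimum at ωB97M-V/def2-TZVP//B3LYP-D3(BJ)/def2-SVP in the gas phase that comes to 49.7 kcal/mol.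

What, then, is the zero? One molecule stands on the left of the arrow, and the path running down from the saddle point towards it ends in a minimum, which is a starting point of its own. From that end the step shows a barrier in electronic energy above the minimum at the reactant end of the path at ωB97M-V/def2-TZVP//B3LYP-D3(BJ)/def2-SVP in the gas phase that comes to 49.7 kcal/mol.

The next thing to know is what the method does to the figure, so the structures are now held fixed and the energy is evaluated anew. On the geometries optimised at B3LYP-D3(BJ)/def2-SVP, the saddle point's and those of the minima on both sides, the barrier in electronic energy above the reactant at its lowest located minimum in the gas phase comes to 43.0 kcal/mol at B3LYP-D3(BJ)/def2-SVP, 43.4 kcal/mol at B3LYP/6-31G(d), 50.4 kcal/mol at M06-2X/6-31G(d), 47.4 kcal/mol at M06-2X/def2-TZVP and 49.7 kcal/mol at ωB97M-V/def2-TZVP. A list of that kind still leaves open how far each entry stands from the level that made the geometries, and each has to be taken in turn. With B3LYP-D3(BJ)/def2-SVP as the reference, B3LYP/6-31G(d)//B3LYP-D3(BJ)/def2-SVP moves the barrier, counted from the reactant at its lowest located minimum, by no more than 0.4 kcal/mol, which counts as about the same, in electronic energy in the gas phase. The second comparison runs the same way. With B3LYP-D3(BJ)/def2-SVP as the reference, M06-2X/6-31G(d)//B3LYP-D3(BJ)/def2-SVP gives a barrier, counted from the reactant at its lowest located minimum, that is 7.4 kcal/mol higher, in electronic energy in the gas phase. One comparison remains. With B3LYP-D3(BJ)/def2-SVP as the reference, M06-2X/def2-TZVP//B3LYP-D3(BJ)/def2-SVP gives a barrier, counted from the reactant at its lowest located minimum, that is 4.4 kcal/mol higher, in electronic energy in the gas phase.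

Where do the atoms end up? C4 and C1 leave in the alkene `C=C(C)[Si](C)(C)C`, and C3 and C2 leave in the ketene `C=C=O`. What separates the two ends of the path? The calculation reports a 19.8 kcal/mol reaction energy in electronic energy between the minima at the two ends of the path at B3LYP-D3(BJ)/def2-SVP in the gas phase. The path closes with a 21.2 kcal/mol reaction energy in electronic energy between the minima at the two ends of the path at ωB97M-V/def2-TZVP//B3LYP-D3(BJ)/def2-SVP in the gas phase.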